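At the reactant end of the path, where no bond has started to change, the step is drawn as `C[C@@H:8]1[C:9](=[O:2])[CH2:3][CH:4]=[C:6]1c1ccc(Br)cc1>>C/[CH:8]=[C:6](\c1ccc(Br)cc1)[CH:4]=[CH2:3].[C-:9]#[O+:2]`. As drawn, from left to right, this step is a cheletropic loss of carbon monoxide from a cyclic ketone to a diene.

The reactant is a cyclic ketone with a five-membered ring and one double bond in that ring. Going round the ring from the carbonyl carbon C9, one meets the methylene carbon C3, then C4, an alkene carbon with one hydrogen, then C6, the second alkene carbon, and then the saturated carbon C8, which is bonded back to C9. The carbonyl oxygen O2 is double-bonded to C9, and C9 carries no hydrogen.

Three of these ring atoms carry something worth noting. C8 bears a methyl group and one hydrogen, and it is a stereocentre as drawn. C6 bears a para-bromophenyl group, joined directly through a ring carbon of the arene. C3 bears two hydrogens and no other group. The carbonyl carbon therefore has two different neighbours: on one side the methyl-bearing C8, itself next to the aryl-bearing C6, and on the other side the methylene carbon C3, itself next to C4.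

Now the changes, read from the two sides of the arrow. C8-C9 breaks. C3-C9 breaks. These are the two bonds that are lost, and no pair of atoms that is unbonded in the reactant is bonded in the products. C9 departs with O2 as carbon monoxide, drawn with a triple bond between the two atoms, a formal negative charge on C9 and a formal positive charge on O2, where the ketone has C9-O2 drawn as a double bond.

The four remaining ring carbons stay joined as an open chain. C8-C6 rises to a double bond. C4-C3 rises to a double bond. C6-C4 drops to a single bond. The organic product is thus a diene whose chain runs C8, C6, C4, C3. Its C8 end carries the methyl group and one hydrogen, its C3 end is a methylene end, and the para-bromophenyl group stays on the inner carbon C6. C8 is no longer a stereocentre in this diene. One molecule goes in, and two come out.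

How far a bond has come means the share that it has made of its change in Wiberg bond order between the path's two ends; energies are electronic, at B3LYP-D3(BJ)/def2-SVP, in the gas phase, counted from the minimum at the reactant end of the path. The barrier comes to 53.6 kcal/mol, the reaction energy to +29.5 kcal/mol. The saddle point has C8-C9 at 2.10 Å (bond order 0.41) and C3-C9 at 2.13 Å (bond order 0.40). 58%: so far, on the mean, the two breaking bonds have come at the saddle point; over 333 steps of the class, computed alike, the median is 58%, and the middle eight tenths run from 56% to 60%: this step lies inside that span. Of these steps the half with a reaction energy of +28.4 kcal/mol or under has its saddle points at a median of 57%, the other half at 58%: within a point of each other: in this class the two halves do not part; this step is of the more uphill half. The 87 classes computed alike, cut in three by their median reaction energies: in the most downhill third (-107.9 kcal/mol to -31.5 kcal/mol) the classes' saddle points lie at a median of 27%, in the middle third at 39%, in the third at the uphill end (-9.5 kcal/mol to +39.7 kcal/mol) at 51%; this step's class, at +28.4 kcal/mol, is of the last third; for related steps textbooks know this direction, the more downhill the earlier the saddle point, as the Hammond postulate. On a next step of this step's class allow for 2 points to either side of the class's median: eight of ten or more of its steps lie within that.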